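`Cl[C:7]1=[C:9](C2OCCO2)[O:6][C:8](=[O:4])[C:5]1=[O:3]`

O6-C8 and C8-C5 are the two bonds that have to break, and nothing has to be made between atoms that are unbonded in the reactant: `Cl[C:7]1=[C:9](C2OCCO2)[O:6][C:8](=[O:4])[C:5]1=[O:3]>>[O+:4]#[C-:8].Cl[C:7]([C:9](C1OCCO1)=[O:6])=[C:5]=[O:3]`.

As drawn, from left to right, this step is a loss of carbon monoxide from a furan-2,3-dione to an alpha-oxoketene.

The reactant is one molecule built on a five-membered ring with a single oxygen among the ring atoms. In that ring, O6 is bonded to C8 and C9, C8 carries O4 as a carbonyl oxygen, and C5, bonded to C8 and C7, carries O3 the same way. C7 and C9 share the ring's carbon-carbon double bond. C7 bears the chlorine, and C9 bears a dioxolanyl group. That group is a five-membered ring of its own with two oxygens, attached through the carbon between them.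

The product side has two separate molecules. C8 and O4 make up carbon monoxide, drawn with a triple bond, a formal positive charge on O4 and a formal negative charge on C8. The other product is an open chain, the alpha-oxoketene. In it, C5-C7 rises to a double bond, and C7, C5 and O3 make up the ketene unit. O6-C9 rises to a double bond, with O6 now a ketone oxygen on C9. C7-C9 drops to a single bond.

A reaction energy is the difference between the separate, relaxed molecules of the two sides; electronic energies in the gas phase are used throughout; the geometries come from B3LYP-D3(BJ)/def2-SVP and stay the same at both levels.

This step's reaction energy is 18.6 kcal/mol at B3LYP/def2-SVP and 20.6 kcal/mol at B3LYP-D3(BJ)/def2-SVP; that is a shift of +2.0 kcal/mol.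

Over 350 counted steps of this class, the same change of level shifts the reaction energy by +3.0 kcal/mol in the median, by +2.6 kcal/mol to +3.2 kcal/mol in eight of ten; this step is among those counted and lies under that span.

For a further step in this class, the estimate of the reaction energy at B3LYP-D3(BJ)/def2-SVP is the value at B3LYP/def2-SVP plus 3.0 kcal/mol, with a margin of 0.4 kcal/mol (how far the span above reaches from its median); the margin tells how well the one level can stand in for the other in this class, not how accurate either is.

For this step the rule yields 18.6 kcal/mol plus 3.0 kcal/mol, that is 21.6 kcal/mol; at B3LYP-D3(BJ)/def2-SVP the calculation gives 20.6 kcal/mol, 1.0 kcal/mol away, outside the margin.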